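The problem as set: for the step `c1[o:9][n:1][n:2][c:7]1[CH3:4]>>C1=[C:7]=[N+:2]([CH3:4])[N-:1][O:9]1`, how high is the barrier, and is the transition state early, central or late? The convention for the answer is fixed as follows: what follows is electronic energy with zero-point energy at B97-D3/def2-mSVP in the gas phase wherever nothing else is named, with each barrier counted from the reactant as the data set optimised it. The energies at B97-D3/def2-mSVP are those of the data set of Grambow, Pattanaik and Green; the set checked that the motion of the imaginary mode fits the bonds that change and reports no path followed down from the saddle point; bond orders, charges and any energy named at B3LYP-D3(BJ)/def2-SVP are ours, on the data set's geometries.

The solution begins with the drawn structures. The reactant `[CH3:4][c:7]1c[o:9][n:1][n:2]1` is a five-membered ring that holds one oxygen, two adjacent nitrogens and two carbons, and the methyl carbon C4 hangs on the ring carbon C7. In the product `[CH3:4][N+:2]1=[C:7]=C[O:9][N-:1]1` the same five atoms still make the ring, but the methyl group stands on N2, the ring neighbour of C7. Two bonds therefore change as drawn: C4-C7 breaks, and C4-N2 forms. The reacting atoms C4, C7 and N2 make a ring of three atoms at the saddle point. The product is drawn with a positive formal charge on N2, a negative one on N1, and two double bonds meeting at C7.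

What would one expect from the structures alone? The forecaster reasoned that the product should lie high in energy, since the ring would give up its conjugative stabilisation and would have to bend a cumulated carbon while separating charge. It reasoned that a methyl group would have no lone pair or pi system to help the shift. The forecaster expected the barrier to stand just above the cost of making the product. For the geometry, the forecaster pictured a bridging methyl carbon with both partial bonds long, and it expected the bridge to sit somewhat closer to nitrogen than to carbon.

The energy question comes next. The calculation gives a 108.6 kcal/mol barrier in electronic energy with zero-point energy at B97-D3/def2-mSVP in the gas phase (above the reactant as the data set optimised it). On the barrier height, the blind forecast of 67.0 kcal/mol for the barrier in electronic energy with zero-point energy at B97-D3/def2-mSVP in the gas phase (above the reactant as the data set optimised it) came out 41.6 kcal/mol too low. For the balance between the two sides the calculation gives a reaction energy of 53.0 kcal/mol in electronic energy with zero-point energy at B97-D3/def2-mSVP in the gas phase (between the two sides as the data set optimised them). The back reaction then faces a 55.6 kcal/mol reverse barrier in electronic energy with zero-point energy at B97-D3/def2-mSVP in the gas phase (above the product as the data set optimised it). At this level, the forward barrier thus stands further above the cost of making the product than the forecaster expected.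

The geometry of the bridge is the second question. As reference lengths, the calculation gives C4-C7 measuring 1.50 Å in the reactant as the data set optimised it and C4-N2 measuring 1.46 Å in the product as the data set optimised it. The saddle point shows 1.86 Å for C4-N2 and 2.11 Å for C4-C7 at the transition state, and its vibrational analysis gives a single imaginary frequency of 707i cm-1. On the forming bond, the blind forecast of 1.90 Å for C4-N2 at the transition state came out 0.04 Å too long, which counts as a hit. On the breaking bond, the forecast of 1.95 Å for C4-C7 came out 0.16 Å too short.

The last question is where the saddle point stands between the two sides. A word on terms is needed: by bond order is meant the Wiberg bond order in the IAO basis, by charge the IAO charge, at B3LYP-D3(BJ)/def2-SVP on the data set's geometries. The calculation gives C4-N2 with a bond order of 0.48 at the transition state and C4-C7 with a bond order of 0.38. On how far each has come: C4-N2 stands at 49% of its change in bond order, and C4-C7 stands at 64% of its change in bond order. As an average, the two forming and breaking bonds have made 56% of their change in bond order on average. The ring bonds next to the bridge respond as well, the calculation giving O9-N1 with a bond order of 1.08 and N1-N2 with a bond order of 1.52. The charges describe the carbon that the methyl group leaves: the calculation gives 0.01 e on C7 in the reactant as the data set optimised it, set beside -0.27 e on C7 at the transition state. On the position of the saddle point, this is a central transition state.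

Answer: a barrier of 108.6 kcal/mol in electronic energy with zero-point energy at B97-D3/def2-mSVP in the gas phase (above the reactant as the data set optimised it); a central transition state.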